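Bonds to make and break in `C[C:9]#[CH:1].CC(=O)OC[S:5][OH:2]>>CC(=O)OC[S@@:5]([C:9](C)=[CH2:1])=[O:2]`: C1-H2 and C9-S5 form, O2-H2 breaks. The step drawn here, read from left to right, is a syn addition of a sulfenic acid to an alkyne over five centres, giving the vinyl sulfoxide. The alkyne partner is propyne. Its triple bond runs between C1, the terminal carbon, which carries one hydrogen, and C9, the internal carbon, which carries the methyl group. The other partner is the sulfenic acid. Its sulfur, S5, has two neighbours: O2, which holds H2 as a hydroxyl group, and a methylene carbon bonded to the oxygen of an acetate ester. The reacting atoms are H2, O2 and S5, a chain within the acid, and C1 and C9 in the alkyne, which makes the five centres. Of the two alkyne carbons, the terminal C1 takes H2 and the internal C9 takes S5. In the vinyl sulfoxide, C1 is a methylene end with the former H2 beside its original hydrogen, and C1-C9 is a double bond. C9 bears the methyl group and S5. O2 has lost its hydrogen and is drawn with a double bond to S5, and S5 is drawn as a stereocentre with one defined configuration.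

In this class two molecules meet at the saddle point; level, geometries and harmonic frequencies: B3LYP-D3(BJ)/def2-SVP; ideal gases, 298.15 K, 1 atm each; barriers count from the separated molecules. A free energy of activation holds more than the electronic barrier: the changes in zero-point energy and thermal enthalpy, and the entropy change times minus the temperature. The correction of +9.4 kcal/mol carries this step's electronic barrier, 13.6 kcal/mol, to the barrier in free energy, 23.0 kcal/mol. At the saddle point the two partners travel and tumble as one body; the free motion that is lost shows in the entropy term, +11.9 kcal/mol by itself. The corrections of 338 counted steps of the class have a median of +10.7 kcal/mol; four fifths lie from +9.4 kcal/mol to +12.2 kcal/mol; the step told here lies at the lower end of that range. Adding 10.7 kcal/mol to the electronic barrier of each of these steps gave the one in free energy to within 1.5 kcal/mol in at least four cases in five: the margin to keep. For this step the sum is 24.3 kcal/mol, the computed barrier 23.0 kcal/mol: a gap of 1.3 kcal/mol, inside the margin.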